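The forecaster could see the two structures, the bonds that change, the level and the medium; it could see no number from the calculation. We draw the same thing on the board: `Fc1cccc([N:8]=[N+:9]=[N-:4])c1.C/[CH:2]=[CH:6]\CC#N>>C[C@@H:2]1[N:4]=[N:9][N:8](c2cccc(F)c2)[C@@H:6]1CC#N`. The step drawn here, read from left to right, is a 1,3-dipolar cycloaddition of an azide to an alkene. Partner A is `[N-:4]=[N+:9]=[N:8]c1cccc(F)c1`, which bears N4, N8 and N9, and partner B is `C/[CH:2]=[CH:6]\CC#N`, which bears C2 and C6.

Let us read the drawing slowly. In partner A, N8 carries the fluorophenyl ring, N9 stands in the middle of the chain and N4 is the terminal nitrogen. In partner B, C2 carries the methyl group, C6 carries the cyanomethyl group, and the two carbons share the cis double bond. Two bonds form: N8-C6 and N4-C2. The product has a new ring of five atoms, with N4 and N9 joined by a double bond and the aryl group on N8.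

The forecaster reasoned that the cyano group would withdraw only weakly and that the methyl group would push slightly. The forecaster judged the alkene close to electron-neutral and only mildly activated. It expected a slow addition to an unactivated internal alkene. It expected the height of the climb to come from lost pi energy, from bending the azide and from the entropy of bringing two molecules together. The forecaster reasoned that N4 would be the more reactive end of the azide and that C2 would be the easier carbon to reach. It expected N4-C2 to be the shorter contact at the transition state and N8-C6 the longer one. The forecaster concluded that a moderately exergonic step with substantial distortion would put the transition state in the middle of the path.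

We turn to the calculation and stay for a while at the top of the climb. Along the path the bonds change in one stage, and the saddle point has a single imaginary frequency of 372i cm-1. The optimised transition state has N8-C6 measuring 2.18 Å at the transition state. The forecast of 2.30 Å for N8-C6 proved 0.12 Å too long, which counts as a hit. Across the ring stands N4-C2 measuring 2.08 Å. The forecast of 2.15 Å for N4-C2 proved 0.07 Å too long, which counts as a hit.

Now the motion across the saddle point. N8-C6 makes up 38% of the stretching of the two forming bonds in the imaginary mode, and N4-C2 makes up 62% of the stretching of the two forming bonds in the imaginary mode. The finished ring gives us the yardstick, with N8-C6 measuring 1.46 Å at the product end of the path and N4-C2 measuring 1.49 Å.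

For the electronic side we need a convention: bond orders are Wiberg bond orders in the IAO basis and charges are IAO charges, at B3LYP-D3(BJ)/def2-SVP. With that agreed, the transition state shows N8-C6 with a bond order of 0.31 at the transition state and N4-C2 with a bond order of 0.39. The old bonds of the partners stand at N8-N9 with a bond order of 1.38, C6-C2 with a bond order of 1.50 and N4-N9 with a bond order of 2.08. Set against both ends of the path, N8-C6 has made 32% of its change in bond order, and N4-C2 has made 40% of its change in bond order. The two forming bonds have made 36% of their change in bond order on average, with a synchronicity of 0.89 at the transition state. The blind forecast that the transition state would be central does not hold: the saddle point is early.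

Next, the electrons passing between the partners. Partner A has taken up 0.08 e of charge at the transition state, and partner B has given up 0.08 e of charge at the transition state. For the frontier orbitals, the gap from the HOMO of partner B to the LUMO of partner A at B3LYP-D3(BJ)/def2-SVP, 6.1 eV, is smaller than the gap from the HOMO of partner A to the LUMO of partner B at B3LYP-D3(BJ)/def2-SVP, 6.4 eV.

That leaves the energy of the whole step. The setting, unless another is named: free energy (harmonic, 1 atm), ωB97M-V/def2-TZVP//B3LYP-D3(BJ)/def2-SVP, the gas phase, with a barrier measured from the separated molecules. For the step as a whole the calculation gives a reaction energy of -13.6 kcal/mol in free energy (harmonic, 1 atm) between the separate, relaxed molecules of the two sides at ωB97M-V/def2-TZVP//B3LYP-D3(BJ)/def2-SVP in the gas phase. The climb to the transition state comes out as a barrier of 33.7 kcal/mol in free energy (harmonic, 1 atm) above the separated molecules at ωB97M-V/def2-TZVP//B3LYP-D3(BJ)/def2-SVP in the gas phase. The blind forecast of 31.0 kcal/mol for the barrier in free energy (harmonic, 1 atm) above the separated molecules at ωB97M-V/def2-TZVP//B3LYP-D3(BJ)/def2-SVP in the gas phase proved 2.7 kcal/mol too low.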